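Start with the groups on the reacting atoms in `COC(OC)/[CH:4]=[CH:9]/[CH2:2][O:1][C:5](C)=[CH2:3]>>COC(OC)[C@H:4]([CH2:3][C:5](C)=[O:1])[CH:9]=[CH2:2]`: C4 carries a carbon with two methoxy groups and one hydrogen, and C5 carries a methyl group. The step drawn here, read from left to right, is a Claisen-type [3,3]-sigmatropic rearrangement of an allyl vinyl or allyl aryl ether, sulfide or amine.

The reactant is an open-chain ether. O1 links C5 to the methylene carbon C2, and C2 is bonded to C9. C5 is drawn double to the methylene end C3, and C9 is drawn double to C4. C3-C4 forms and O1-C2 breaks. C5-O1 rises to a double bond. C2-C9 rises to a double bond. C3-C5 drops to a single bond. C9-C4 drops to a single bond. At the saddle point the six reacting atoms form a ring, in the boat form. The product is an open-chain methyl ketone with C5 as its carbonyl carbon. C4 is now a stereocentre bearing one hydrogen, the carbon with the two methoxy groups, a vinyl group made of C9 and C2, and C3, the methylene on C5.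

Measured from the reactant at its lowest located minimum, the two barriers share one level, B3LYP-D3(BJ)/def2-SVP in the gas phase, which also gave geometries and harmonic frequencies; in this class one molecule passes through the saddle point. At absolute zero the vibrations still hold energy, the zero-point energy; its change up to the saddle point corrects the electronic barrier. -1.4 kcal/mol: that is the correction of this step, whose barrier is 28.7 kcal/mol in electronic energy and 27.3 kcal/mol with zero-point energy. Over 2,211 counted steps of the class: a median correction of -1.4 kcal/mol, -1.8 kcal/mol to -0.9 kcal/mol for four in five; this step's correction lies inside that range. An estimate for a further step of the class: its electronic barrier with 1.4 kcal/mol taken off, give or take 0.5 kcal/mol; at least four counted steps in five bear that out. 28.7 kcal/mol less 1.4 kcal/mol leaves 27.3 kcal/mol; computed: 27.3 kcal/mol; the gap, 0.0 kcal/mol, lies inside the margin.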